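A: One starting structure, `c1ccc(C/[CH:5]=[CH:7]\[O:9][CH2:8][CH:3]=[CH2:4])cc1`, and two rival paths out of it. The bonds are the same on both; what differs is the name of the path.

B: Which bonds, then?

A: C5-C4 forms and O9-C8 breaks. C7-O9 rises to a double bond and C8-C3 rises to a double bond, while C5-C7 drops to a single bond and C3-C4 drops to a single bond. C5 carries the benzyl group, and C4 is the methylene end of the allyl group. The product is an aldehyde with the benzyl group and the allyl group both on C5.

B: And the names?

A: The reacting atoms form a ring of six atoms at the transition state. One path goes through a boat and leads to `[CH2:8]=[CH:3][CH2:4][C@H:5]([CH:7]=[O:9])Cc1ccccc1`. The other goes through a chair and leads to `[CH2:8]=[CH:3][CH2:4][C@@H:5]([CH:7]=[O:9])Cc1ccccc1`. The two drawings are mirror images, but the configuration drawn at C5 is arbitrary: the reactant is achiral, so each path gives both enantiomers.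

B: That leaves three open questions. How high is each barrier from the common zero? At each transition state, which has come further, the forming C5-C4 or the breaking O9-C8? And do the two paths differ in how evenly their bonds change?

A: Start with the boat. Bond orders are Wiberg bond orders in the IAO basis, at B3LYP-D3(BJ)/def2-SVP. Along the boat path, O9-C8 has made 62% of its change in bond order at the boat transition state.

B: And the forming bond on that path?

A: At the boat transition state, C5-C4 is less advanced than O9-C8.

B: Now the chair.

A: Here the calculation finds that O9-C8 has made 55% of its change in bond order at the chair transition state, and at the chair transition state, O9-C8 is further along than C5-C4.

B: Barriers next. How high is each one?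

A: Energies are given in electronic energy at ωB97M-V/def2-TZVP//B3LYP-D3(BJ)/def2-SVP in the gas phase, unless something else is named, and a barrier is counted from the reactant at its lowest located minimum. Across the fork, going from the chair path to the boat path raises the barrier in electronic energy above the reactant at its lowest located minimum at ωB97M-V/def2-TZVP//B3LYP-D3(BJ)/def2-SVP in the gas phase by 5.4 kcal/mol, from 31.2 kcal/mol to 36.6 kcal/mol.

B: And the verdict between the two?

A: The chair path is favoured over the boat path, of the paths computed.

B: Where do the two transition states stand apart?

A: One measure is the balance of the bond changes: the synchronicity at the chair transition state, 0.70, is larger than that at the boat transition state, 0.61.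

B: And the place of each transition state along its path, with the overall progress of the bonds?

A: The transition state is central in both paths, and the two paths are about the same in the mean share of their change in bond order that the two forming and breaking bonds have made and the share of its change in bond order that C5-C4 has made, all at the transition state.

B: What about the two products, measured against the reactant?

A: The reaction energy in electronic energy between the separate, relaxed molecules of the two sides at ωB97M-V/def2-TZVP//B3LYP-D3(BJ)/def2-SVP in the gas phase on the chair path, -19.3 kcal/mol, and that on the boat path, -19.3 kcal/mol, are about the same.

B: And the barriers from the method that gave the geometries?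

A: The barrier in electronic energy above the reactant at its lowest located minimum at B3LYP-D3(BJ)/def2-SVP in the gas phase on the chair path, 26.0 kcal/mol, is lower than that on the boat path, 30.1 kcal/mol.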